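Start with what sits at the reacting atoms in the drawing: a methyl group and a hydroxyl group on the carbon of one molecule, and a lone hydrogen on the carbon of the other, which stands between two nitrogens: `[H]/[N:4]=[C:9](/C)O.[H]/N=[CH:2]/[NH2:6]>>C[CH:9](O)[NH2:4].N=[C:2]=[NH:6]`. A carbon-hydrogen bond forms, a hydrogen-nitrogen bond forms, a carbon-hydrogen bond breaks, a hydrogen-nitrogen bond breaks, a carbon-nitrogen single bond becomes a double bond and a carbon-nitrogen double bond becomes a single bond: this step and the other members of its class, steps that start from two molecules, taken from a public data set and computed anew, share this pattern of bonds. For the class it counts which bonds change and which of them share an atom, nothing else in the molecules; no member has more than 9 non-hydrogen atoms. The molecule with the methyl group has its carbon-nitrogen double bond between C9 and N4; N4 bears one hydrogen and C9 bears none. In the other molecule, C2 bears H2 and two nitrogens: an unlabelled one, doubly bonded and carrying one hydrogen, and N6, singly bonded and carrying two hydrogens, H6 among them. Both hydrogens that change places come from this second molecule. C2-H2 breaks and C9-H2 forms, which hands H2 from C2 to C9. N6-H6 breaks and N4-H6 forms, which hands H6 from N6 to N4. N6-C2 rises to a double bond and C9-N4 drops to a single bond. At the saddle point, C9, N4, H6, N6, C2 and H2 form a ring of six atoms. In one product, C9 now bears a hydrogen and N4 has become an amino group with two hydrogens. In the other, C2 bears no hydrogen and is double-bonded to both nitrogens, each with one hydrogen. Gas phase, electronic energies, barriers from the separated molecules; the geometries come from B3LYP-D3(BJ)/def2-SVP. At M06-2X/def2-TZVP this step's barrier is 50.1 kcal/mol, at ωB97M-V/def2-TZVP 51.3 kcal/mol: a move by +1.2 kcal/mol. Its class, 33 steps computed alike, has a median of +0.9 kcal/mol for that change, with eight of ten from -0.1 kcal/mol to +1.4 kcal/mol: this step lies inside that span. The class moves by +0.9 kcal/mol in the median, by less than its allowance; on a single step the median may help or not; what carries over to a next step computed alike is the barrier at M06-2X/def2-TZVP plus the class's median, with an allowance of 1.0 kcal/mol, as an estimate of the barrier at ωB97M-V/def2-TZVP: it held in eight of ten or more of these steps. If nothing is added, this step's barrier at M06-2X/def2-TZVP is 1.2 kcal/mol off the one at ωB97M-V/def2-TZVP; once the median is added the distance is 0.3 kcal/mol (the sum: 51.0 kcal/mol): within the allowance. This step is itself among the 33 steps counted.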